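As drawn, the step `C/[CH:5]=[C:2](/C)C[CH:8](O)[CH:6]=O>>C[CH:5]([CH:6]=O)[C:2]1(C)C[CH:8]1O` has a formyl group on C8, which also bears a hydroxyl group and one hydrogen, and a methyl group on each end of the carbon-carbon double bond between C2 and C5. Steps of two public data sets, computed anew, with the same pattern of forming, breaking and order-changing bonds between the same elements make up its class. The reactant is an open-chain hydroxy aldehyde. C6 is the aldehyde carbon and bears its oxygen and one hydrogen. C8 is bonded to C6, and one methylene carbon links C8 to C2. C2 carries no hydrogen: its three neighbours are a methyl group, that methylene carbon and C5. C5 bears one hydrogen and the second methyl group. The hydroxyl oxygen is on C8 on both sides of the arrow, and the aldehyde oxygen is on C6 on both sides. No bond to oxygen or hydrogen changes in the step. Two bonds form and one breaks: C8-C6 breaks, C8-C2 forms and C6-C5 forms. C2-C5 drops to a single bond. At the saddle point C2, C5, C6 and C8, the reacting atoms, form a ring of four atoms. The product `C[CH:5]([CH:6]=O)[C:2]1(C)C[CH:8]1O` is a cyclopropane, in which C2, C8 and the methylene carbon make up a new three-membered ring. In it, C8 bears the hydroxyl group and one hydrogen, C2 bears its methyl group and, outside the ring, C5, and C5 bears the formyl group, its methyl group and one hydrogen. On geometries from B3LYP-D3(BJ)/def2-SVP throughout: electronic energies in the gas phase, with barriers from the minimum at the reactant end of the path. 61.6 kcal/mol at M06-2X/def2-TZVP, 61.5 kcal/mol at ωB97M-V/def2-TZVP: this step's barrier moves by -0.1 kcal/mol between the two. That move has a median of +0.8 kcal/mol in its class (256 steps computed alike) and runs from -0.4 kcal/mol to +2.1 kcal/mol in eight of ten: this step lies inside that span. What to allow for on a next step of this class computed alike: 1.3 kcal/mol around the barrier at M06-2X/def2-TZVP with the class's median added, as in eight of ten or more of these steps. On this step itself 61.6 kcal/mol with the median added gives 62.4 kcal/mol, 0.9 kcal/mol from the 61.5 kcal/mol at ωB97M-V/def2-TZVP: within that allowance; taken as it is, the barrier at M06-2X/def2-TZVP misses that at ωB97M-V/def2-TZVP by 0.1 kcal/mol; this step is itself among the 256 steps counted.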